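`[CH:7]#[N+:5][O-:3].C[C:1](C)=[S:8]>>C[C:1]1(C)[O:3][N:5]=[CH:7][S:8]1`

`[CH:7]#[N+:5][O-:3].C[C:1](c1ncco1)=[S:8]>>C[C@@:1]1(c2ncco2)[O:3][N:5]=[CH:7][S:8]1`

The two reactions shown share their class: either one, taken from left to right as drawn, is a 1,3-dipolar cycloaddition of a nitrile oxide to a thiocarbonyl group.

In the methyl member and the oxazol-2-yl member alike, the left-hand side holds the same nitrile oxide, a chain of C7, N5 and O3 with one hydrogen on C7, a formal positive charge on N5 and a formal negative charge on O3. Beside it stands a thiocarbonyl compound with a double bond between C1 and S8. The right-hand side of each reaction is one neutral molecule with a ring of five atoms, running C1, O3, N5, C7, S8. Two bonds form, C7-S8 and O3-C1, and no bond between two of these atoms is gone. S8-C1 drops to a single bond, and C7-N5, drawn triple on the left-hand side, is drawn double on the right-hand side. The methyl member has two methyl groups on C1. In the oxazol-2-yl member, an oxazol-2-yl group takes the place of one of them, joined through the ring carbon that lies between the nitrogen and oxygen of the oxazole. On both sides this group sits directly on C1, an atom whose bonds change: on the left-hand side at the end of the S8-C1 double bond, on the right-hand side on the ring atom bonded to both O3 and S8.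

Right-hand side less left-hand side, taken between the separate, relaxed molecules of the two sides: that is either member's reaction energy; the reaction energies compared are electronic ones, for the gas phase; the structures of reactants and products were optimised once, at B3LYP-D3(BJ)/def2-SVP, and both levels use them; two reaction energies within 1.0 kcal/mol of each other are too close to call; otherwise the more negative one is named as the lower. Taken at M06-2X/def2-TZVP, the reaction energy is -45.3 kcal/mol in the methyl member's case and -40.3 kcal/mol in the oxazol-2-yl member's; the methyl member's reaction energy is the lower of the two, by 5.0 kcal/mol. At ωB97M-V/def2-TZVP, -47.3 kcal/mol is computed as the reaction energy of the methyl member, -43.5 kcal/mol as that of the oxazol-2-yl member: a difference of 3.8 kcal/mol, and the methyl member lies lower. The difference, the oxazol-2-yl member's reaction energy less the methyl member's, is what a formal exchange would cost or give: the oxazol-2-yl member's reaction forwards together with the methyl member's backwards. The step from M06-2X/def2-TZVP to ωB97M-V/def2-TZVP changes the reaction energy of the methyl member by -2.0 kcal/mol and that of the oxazol-2-yl member by -3.2 kcal/mol; the difference between the two changes by 1.2 kcal/mol, from +5.0 kcal/mol to +3.8 kcal/mol. The count for this class covers 83 pairs built from 59 reactions: the median sizes are 3.0 kcal/mol for the shift of a reaction energy and 0.9 kcal/mol for the change of a difference; in eight pairs out of ten the change stays at 1.2 kcal/mol or less; of 56 pairs with a lower member at M06-2X/def2-TZVP, that member is still the lower at ωB97M-V/def2-TZVP in 53, the other one in none, and the call is too close in 3; that count includes this pair. For one more pair from the class, the difference at M06-2X/def2-TZVP serves as the estimate at ωB97M-V/def2-TZVP, to within 1.2 kcal/mol eight times out of ten; the lower member stays the lower in 53 of 56 pairs that can be ranked; single reaction energies are shifted at least twice as much, 3.0 kcal/mol against 0.9 kcal/mol in the median; the counts compare one setting with the other and give no verdict on either level. Carried over unchanged, this pair's difference would be off by 1.2 kcal/mol, within the 1.2 kcal/mol allowed; at M06-2X/def2-TZVP as at ωB97M-V/def2-TZVP, the lower reaction energy belongs to the methyl member.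

How often such an estimate holds was counted on some computed cases of the class; for further cases it may hold less often.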